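`Clc1ccccc1[C:5]#[N+:8][O-:9].O=C[C:1](Cl)=[CH2:3]`

Which bonds have to be made and which broken: what happens between C5 and C3, and between O9 and C1? Take the step as drawn: `Clc1ccccc1[C:5]#[N+:8][O-:9].O=C[C:1](Cl)=[CH2:3]>>O=C[C@@:1]1(Cl)[O:9][N:8]=[C:5](c2ccccc2Cl)[CH2:3]1`.

As drawn, from left to right, this step is a 1,3-dipolar cycloaddition of a nitrile oxide to an alkene.

On the left you have two molecules. One, `[O-:9][N+:8]#[C:5]c1ccccc1Cl`, is the nitrile oxide: a benzene ring with chlorine on one ring carbon and C5 on the neighbouring ring carbon. C5 is triple-bonded to N8, which bears a formal positive charge, and N8 is joined to O9, which bears a formal negative charge. The other, `[CH2:3]=[C:1](Cl)C=O`, is the alkene: C3 is its methylene end, double-bonded to C1, and C1 carries a chlorine atom and a formyl group. On the right you have one molecule, `O=C[C@]1(Cl)CC(c2ccccc2Cl)=NO1`.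

What is new in it? C5-C3 forms and O9-C1 forms, and you can read a five-membered ring of C1, O9, N8, C5 and C3. What is gone? No pair of atoms comes apart: C3-C1 drops to a single bond, C5-N8 drops to a double bond, and the formal charges on N8 and O9 are gone. And what do you find on the ring carbons? C1 has four different partners, namely chlorine, the formyl carbon, O9 and C3, and is drawn as a stereocentre of defined configuration. C5 carries the chlorinated benzene ring, and C3 carries two hydrogens.

One set of geometries, optimised at B3LYP-D3(BJ)/def2-SVP, serves both levels; by reaction energy is meant the difference between the separate, relaxed molecules of the two sides; electronic energies in the gas phase are used throughout. From B3LYP-D3(BJ)/def2-SVP to B3LYP-D3(BJ)/def2-TZVP this step's reaction energy goes from -42.4 kcal/mol to -37.6 kcal/mol; the shift is +4.8 kcal/mol. Among the 1,539 steps counted for this class, the shift has a median of +4.4 kcal/mol, eight of ten from +3.3 kcal/mol to +5.6 kcal/mol; this step, one of those counted, lies inside that span. For a further step of this class, the estimate of the reaction energy at B3LYP-D3(BJ)/def2-TZVP is the value at B3LYP-D3(BJ)/def2-SVP plus 4.4 kcal/mol, give or take 1.2 kcal/mol, as far as that span reaches from the median; that margin is on the change of level alone. On this step: -42.4 kcal/mol plus 4.4 kcal/mol gives -38.0 kcal/mol; the value computed at B3LYP-D3(BJ)/def2-TZVP is -37.6 kcal/mol, 0.4 kcal/mol away, inside the margin. For steps of this kind the more reliable ωB97M-V/def2-TZVP puts the reaction energy about 12 kcal/mol lower than B3LYP-D3(BJ)/def2-TZVP does, which would make it about -50 kcal/mol for this step.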